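`C[C@@:6]12[C@H](C3CCC3)C[C@@H:2]([N:9]=[N:3]1)[N:7]=[N:8]2`

Start with the bonds you have to break, C6-N8 and N7-C2, and find them in this reaction: `C[C@@:6]12[C@H](C3CCC3)C[C@@H:2]([N:9]=[N:3]1)[N:7]=[N:8]2>>C[C:6]1=[N:3][N:9]=[CH:2]C[C@H]1C1CCC1.[N:7]#[N:8]`. As drawn, from left to right, this step is a retro-Diels-Alder loss of dinitrogen from the bicyclic adduct of an azine and an alkene. What does the reactant look like? It is a bicyclic molecule with two bridgehead carbons, C6 and C2, linked by three bridges of two atoms each: N3 and N9, N8 and N7, and a pair of carbons. Any two of these bridges make up a six-membered ring. What sits at the bridgeheads? C6 bears a methyl group and C2 a hydrogen. In the carbon bridge, the carbon bonded to C6 bears a cyclobutyl group, and the one bonded to C2 is a methylene. Each nitrogen bridge is drawn with a double bond. What comes off? N8 and N7 leave as dinitrogen, and N8-N7 becomes a triple bond. What is new in the other product, `C[C:6]1=[N:3][N:9]=[CH:2]C[C@H]1C1CCC1`? C6-N3 rises to a double bond, C2-N9 rises to a double bond, and N9-N3 drops to a single bond, all within a single six-membered ring. C6 now bears the methyl group beside its double bond to nitrogen, and C2 bears its hydrogen beside its own. Geometries from B3LYP-D3(BJ)/def2-SVP; on them electronic energies in the gas phase, barriers from the reactant at its lowest located minimum. 10.1 kcal/mol at B3LYP-D3(BJ)/def2-SVP, 8.9 kcal/mol at B3LYP-D3(BJ)/def2-TZVP: this step's barrier moves by -1.2 kcal/mol between the two. The class's own record, 376 steps computed alike: a median move of -1.3 kcal/mol, eight of ten from -1.5 kcal/mol to -1.1 kcal/mol: this step lies inside that span. What carries over to a next step computed alike is the barrier at B3LYP-D3(BJ)/def2-SVP plus the class's median, with an allowance of 0.2 kcal/mol, as an estimate of the barrier at B3LYP-D3(BJ)/def2-TZVP: of the steps counted, eight of ten or more bear that out. Left as it stands, this step's 10.1 kcal/mol at B3LYP-D3(BJ)/def2-SVP lies 1.2 kcal/mol from its barrier at B3LYP-D3(BJ)/def2-TZVP; adding the median gives 8.8 kcal/mol and leaves 0.1 kcal/mol: within the allowance. This step is itself among the 376 steps counted.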